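Bonds to make in `[CH:1]#[N+:7][NH-:5].CCO[C:4]#[CH:6]>>CCO[c:4]1[cH:1][n:7][nH:5][cH:6]1`: C1-C4 and N5-C6; bonds to break outright: none, and C1-N7 and C4-C6 each give up order. The step drawn here, read from left to right, is a 1,3-dipolar cycloaddition of a nitrile imine to an alkyne.

The nitrile imine is `[CH:1]#[N+:7][NH-:5]`, a chain of three heavy atoms: C1, N7 and N5. C1 is the carbon end; it bears one hydrogen and is triple-bonded to N7. N7 is the middle atom, with a formal plus charge and nothing on it beyond its two neighbours. N5 is the other end, with a formal minus charge and one hydrogen.

The alkyne is `[CH:6]#[C:4]OCC`, ethoxyacetylene. Its two carbons carry different things: C4 bears the ethoxy group through its oxygen, and C6 bears one hydrogen. The two are joined by a triple bond as drawn.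

The labels fix the pairing of the ends. C1, the carbon end of the nitrile imine, bonds to C4, the alkyne carbon with the ethoxy group. N5, the nitrogen end, bonds to C6, the alkyne carbon with the hydrogen. As drawn, C1-N7 and C4-C6 are each triple in the reactants and double in the product.

The product is `CCO[c:4]1[cH:1][n:7][nH:5][cH:6]1`, a pyrazole. The two new bonds close its five-membered ring, and the formal charges of the nitrile imine are gone. C4 now bears the ethoxy group and two ring neighbours, C1 and C6 each bear one hydrogen, and N5 bears the N-H hydrogen.

Gas phase, electronic energies, barriers from the separated molecules; the geometries come from B3LYP-D3(BJ)/def2-SVP. At B3LYP-D3(BJ)/def2-SVP this step's barrier is 7.3 kcal/mol, at ωB97M-V/def2-TZVP 9.9 kcal/mol: a move by +2.6 kcal/mol. That move has a median of +3.5 kcal/mol in its class (103 steps computed alike) and runs from +2.6 kcal/mol to +4.8 kcal/mol in eight of ten: this step lies at the lower edge of that span. In eight of ten or more of these steps the class's median, added to the barrier at B3LYP-D3(BJ)/def2-SVP, gave the barrier at ωB97M-V/def2-TZVP to within 1.3 kcal/mol: on a next step of the class computed alike allow for that much. This step's own sum, 10.8 kcal/mol, misses its barrier at ωB97M-V/def2-TZVP by 0.9 kcal/mol: within the allowance; taken as it is, the barrier at B3LYP-D3(BJ)/def2-SVP misses that at ωB97M-V/def2-TZVP by 2.6 kcal/mol; this step is itself among the 103 steps counted.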